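In `C[C:1]#[N+:3][N-:7][C:9](C1OCCO1)=[CH2:2]>>C[C:1]1=[N:3][N:7]=[C:9](C2OCCO2)[CH2:2]1`, a methyl group sits on C1, and C9 carries a dioxolanyl group, bound through the acetal carbon that stands between the two ring oxygens. C2 is a methylene end bearing two hydrogens. The step drawn here, read from left to right, is a 1,5-electrocyclisation of an N-vinyl nitrile imine.

The reactant `[CH2:2]=[C:9]([N-:7][N+:3]#[C:1]C)C1OCCO1` holds the reacting atoms in an open chain, in the sequence C1, N3, N7, C9, C2. C1 has two neighbours, the methyl carbon and N3, and is joined to N3 by a triple bond. N3 is joined to N7 by a single bond. N3 carries the formal positive charge and N7 the formal negative charge. N7 is joined to C9 by a single bond, and C9 is joined to C2 by a double bond. C9 thus has three neighbours: N7, C2 and the acetal carbon. The two ends of the chain, C1 and C2, are separate atoms in the reactant, with a bond still to be made between them. The dioxolanyl ring has five members, two oxygens and three carbons, and it stands outside the chain of reacting atoms. Its bonds are drawn alike on both sides of the arrow, as are those of the methyl group.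

In the step, the C1-C2 bond forms and closes the chain. The C1-N3 bond drops from a triple to a double bond. The N7-C9 bond rises to a double bond, and the C9-C2 bond drops to a single bond. Nothing is drawn as breaking. New in `C[C:1]1=[N:3][N:7]=[C:9](C2OCCO2)[CH2:2]1` is a five-membered ring with two adjacent nitrogens, in which C2 is a methylene group between C1 and C9. Both nitrogens are drawn without formal charge.

Counted from the reactant at its lowest located minimum; in this class one molecule passes through the saddle point; all at B3LYP-D3(BJ)/def2-SVP, geometries and harmonic frequencies too, as an ideal gas at 298.15 K and 1 atm. The Gibbs free energy of activation is the electronic barrier plus the changes in zero-point energy and thermal enthalpy, plus the entropy term, which is minus the temperature times the change in entropy. This reaction's barrier: 18.4 kcal/mol in electronic energy, 18.4 kcal/mol in free energy; the correction is 0.0 kcal/mol. In the 99 reactions counted for this class the median correction is +0.7 kcal/mol, four in five from -0.1 kcal/mol to +1.2 kcal/mol; here it lies inside that range. A margin of 0.8 kcal/mol around the electronic barrier plus 0.7 kcal/mol took in at least four in five of these reactions: keep it for a further reaction. Here: 18.4 kcal/mol plus 0.7 kcal/mol makes 19.1 kcal/mol, against 18.4 kcal/mol computed: 0.7 kcal/mol apart, inside the margin.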